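The ring of atoms in which the bonds change is the place to begin, and it has to be read from the step as drawn: `CC1(C)[CH:8]=[CH:2][CH:9]=[CH:7]1.COC(=O)[CH:4]=[CH2:3]>>COC(=O)[C@@H:4]1[C@H:7]2C(C)(C)[C@H:8]([CH:2]=[CH:9]2)[CH2:3]1`. At the saddle point the reacting atoms form a ring of six atoms: C8, C2, C9, C7, C4 and C3. What does the drawing say about them? C8-C3 forms and C7-C4 forms. C8-C2, C9-C7 and C3-C4 each drop to a single bond, and C2-C9 rises to a double bond. C8 and C7 stand in the five-membered ring, each joined to the carbon with the two methyl groups, and C4 bears the ester group. The step drawn here, read from left to right, is a Diels-Alder reaction. The saddle point is endo, with the ester carbonyl group s-cis to the reacting C3-C4 double bond.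

Where does this geometry come from? The saddle point and the minima on both sides were optimised at B3LYP-D3(BJ)/def2-SVP, and every other level here is a single point on those geometries. Two things are open. How far does each level stand from the geometry's own, and how high is the barrier at each? What follows is electronic energy at B3LYP-D3(BJ)/def2-SVP in the gas phase, with each barrier counted from the separated molecules, wherever nothing else is named.

A sceptic asks for the differences before the values. What does the dispersion term contribute? At B3LYP-D3(BJ)/def2-SVP, in electronic energy, the D3(BJ) dispersion term lowers the barrier, counted from the separated molecules, by 11.0 kcal/mol. What does another functional at the same basis set do? With B3LYP-D3(BJ)/def2-SVP as the reference, PBE0-D3(BJ)/def2-SVP//B3LYP-D3(BJ)/def2-SVP gives a barrier, counted from the separated molecules, that is 2.6 kcal/mol lower, in electronic energy in the gas phase. And what does the next basis set do, with that functional kept? With B3LYP-D3(BJ)/def2-SVP as the reference, PBE0-D3(BJ)/def2-TZVP//B3LYP-D3(BJ)/def2-SVP moves the barrier, counted from the separated molecules, by no more than 0.5 kcal/mol, in electronic energy in the gas phase: the two values count as about the same. Two further functionals remain to be tested, each with the basis set of the last level. What does the one do? With B3LYP-D3(BJ)/def2-SVP as the reference, ωB97M-V/def2-TZVP//B3LYP-D3(BJ)/def2-SVP gives a barrier, counted from the separated molecules, that is 5.5 kcal/mol higher, in electronic energy in the gas phase. And the other? With B3LYP-D3(BJ)/def2-SVP as the reference, ωB97X-D/def2-TZVP//B3LYP-D3(BJ)/def2-SVP gives a barrier, counted from the separated molecules, that is 7.8 kcal/mol higher, in electronic energy in the gas phase.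

Differences leave the heights themselves unstated. What is the height of this saddle point at each level, taken in the same order? The barrier in electronic energy above the separated molecules in the gas phase, always with the saddle point and the minima on both sides as optimised at B3LYP-D3(BJ)/def2-SVP, comes to 10.0 kcal/mol at B3LYP-D3(BJ)/def2-SVP, 21.0 kcal/mol at B3LYP/def2-SVP, 7.4 kcal/mol at PBE0-D3(BJ)/def2-SVP, 10.5 kcal/mol at PBE0-D3(BJ)/def2-TZVP, 15.5 kcal/mol at ωB97M-V/def2-TZVP and 17.8 kcal/mol at ωB97X-D/def2-TZVP.

The other end of the path needs its own check. In the product, `COC(=O)[C@H:4]1[CH2:3][C@H:8]2[CH:2]=[CH:9][C@@H:7]1C2(C)C`, C2-C9 is the double bond, and the carbon with the two methyl groups bridges C8 and C7. How does that product stand against the two separate molecules? The calculation gives a -27.7 kcal/mol reaction energy at B3LYP-D3(BJ)/def2-SVP in the gas phase, in electronic energy, between the separate, relaxed molecules of the two sides. Beside it stands a -17.8 kcal/mol reaction energy at B3LYP/def2-SVP//B3LYP-D3(BJ)/def2-SVP in the gas phase, in electronic energy, between the separate, relaxed molecules of the two sides. The next two levels bring a -38.5 kcal/mol reaction energy at PBE0-D3(BJ)/def2-SVP//B3LYP-D3(BJ)/def2-SVP in the gas phase, in electronic energy, between the separate, relaxed molecules of the two sides and a -32.5 kcal/mol reaction energy at PBE0-D3(BJ)/def2-TZVP//B3LYP-D3(BJ)/def2-SVP in the gas phase, in electronic energy, between the separate, relaxed molecules of the two sides. The remaining two bring a -30.2 kcal/mol reaction energy at ωB97M-V/def2-TZVP//B3LYP-D3(BJ)/def2-SVP in the gas phase, in electronic energy, between the separate, relaxed molecules of the two sides and a -28.0 kcal/mol reaction energy at ωB97X-D/def2-TZVP//B3LYP-D3(BJ)/def2-SVP in the gas phase, in electronic energy, between the separate, relaxed molecules of the two sides.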